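`CC[C:5]#[N+:9][CH2-:1].C[C:8](C)=[CH:2]C(F)F`

Both reactions start from the same molecule, `CC[C:5]#[N+:9][CH2-:1]`, and in both the same two bonds form: C5-C8 and C1-C2. C5 carries the ethyl group, C1 is the methylene end, and N9 stands between them. On the other side, C8 carries two methyl groups in both reactions, and the double bond C8-C2 drops to a single bond, while the triple bond C5-N9 of the first molecule drops to a double bond. The whole change as drawn for the difluoromethyl member is `CC[C:5]#[N+:9][CH2-:1].C[C:8](C)=[CH:2]C(F)F>>CC[C:5]1=[N:9][CH2:1][C@H:2](C(F)F)[C:8]1(C)C`. Its product, `CCC1=NC[C@H](C(F)F)C1(C)C`, holds a five-membered ring.

What differs is one group. The difluoromethyl member starts from `C[C:8](C)=[CH:2]C(F)F`, the trifluoromethyl member from `C[C:8](C)=[CH:2]C(F)(F)F`. The group stands on C2, an atom that receives the new bond C1-C2, and the one difference inside it is a hydrogen in place of a fluorine.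

The drawing settles which atoms join, and it settles no energy. What has to be known? Does this exchange touch the barrier at all, and in which direction? Does it reach only the bond at C2, or also C5-C8, at the neighbouring carbon? Does it reach the end of the step?

The barrier needs a convention: the level is ωB97M-V/def2-TZVP//B3LYP-D3(BJ)/def2-SVP in the gas phase, the energies are given in electronic energy and a barrier is counted from the separated molecules, unless something else is named. In the calculation, going from the trifluoromethyl member to the difluoromethyl member raises the barrier in electronic energy above the separated molecules at ωB97M-V/def2-TZVP//B3LYP-D3(BJ)/def2-SVP in the gas phase by 1.9 kcal/mol, from 3.6 kcal/mol to 5.5 kcal/mol.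

That is one number for each member, and it says nothing about the structures. What do the two saddle points look like? For anything beyond plain distances, the bond orders are of Wiberg's kind, in the IAO basis and the charges are IAO charges, at B3LYP-D3(BJ)/def2-SVP.

The bond at the changed carbon comes up for inspection now. How long is it in each member? C1-C2 at the transition state of the trifluoromethyl member, 2.61 Å, is longer than that bond at the transition state of the difluoromethyl member, 2.55 Å. Does the bond at the neighbouring carbon stay put? C5-C8 at the transition state of the difluoromethyl member, 2.40 Å, is longer than that bond at the transition state of the trifluoromethyl member, 2.35 Å.

How do the two bonds compare within one structure? C5-C8 at the transition state of the trifluoromethyl member, 2.35 Å, is shorter than C1-C2, 2.61 Å. For the difluoromethyl member, C5-C8 at the transition state of the difluoromethyl member, 2.40 Å, is shorter than C1-C2, 2.55 Å. Is a distance the same thing as progress? The calculation adds that C5-C8 and C1-C2 are about equally far along at the transition state of the difluoromethyl member. And where on the path do these saddle points stand? Here, the transition state is early in both members.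

Distances are one thing, charges another. What sits on C2, the carbon bearing the group? The charge on C2 at the transition state of the difluoromethyl member, -0.24 e, is more positive than that at the transition state of the trifluoromethyl member, -0.28 e. What of the remaining reacting carbons? The two members are about the same in the charge on C5, the charge on C1 and the charge on C8, all at the transition state.

Where does the step end? The reaction energy in electronic energy between the separate, relaxed molecules of the two sides at ωB97M-V/def2-TZVP//B3LYP-D3(BJ)/def2-SVP in the gas phase for the trifluoromethyl member, -78.4 kcal/mol, and that for the difluoromethyl member, -78.4 kcal/mol, are about the same.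

One check remains: what does the barrier look like at the level that supplied the geometries? There, the barrier in electronic energy above the separated molecules at B3LYP-D3(BJ)/def2-SVP in the gas phase for the trifluoromethyl member, 0.1 kcal/mol, is lower than that for the difluoromethyl member, 2.0 kcal/mol.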